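How far along its path does the saddle point of this step lie, and where does that place the step among those of its class?

At the reactant end of the path every bond still stands as drawn, and the change to come is `COC(OC)[C:1]1=[CH:8][C@@H:6](C)[N:4]=[N:5][CH2:2]1>>COC(OC)[C:1](/[CH:8]=[CH:6]/C)=[CH2:2].[N:4]#[N:5]`. The step drawn here, read from left to right, is a retro-Diels-Alder loss of dinitrogen from a 3,6-dihydropyridazine to a diene.

The reactant `COC(OC)[C:1]1=[CH:8][C@@H:6](C)[N:4]=[N:5][CH2:2]1` is a six-membered ring of four carbons and two nitrogens. Going round it, the ring atoms are C1, C8, C6, N4, N5 and C2, and C2 is bonded back to C1. The ring holds two double bonds, one between C1 and C8, the other between N4 and N5. C6 and C2 are the two ring carbons bonded to nitrogen, C6 to N4 and C2 to N5.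

The groups on these atoms are few. C1 carries the dimethoxymethyl group, a carbon with one hydrogen and two methoxy groups, and has no hydrogen of its own. C8, its neighbour, carries one hydrogen. C6 carries a methyl group and one hydrogen, and it is a stereocentre as drawn. C2 is a methylene with two hydrogens. N4 and N5 carry no substituent. The methyl group thus stands on a carbon bonded to nitrogen, while the dimethoxymethyl group stands on C1, next to such a carbon.

Two bonds break in this step, C6-N4 and C2-N5. The two nitrogens leave as dinitrogen `[N:4]#[N:5]`, and N5-N4 rises to a triple bond. The four ring carbons stay joined as a chain running C2, C1, C8, C6. Within that chain, C1-C2 rises to a double bond, C6-C8 rises to a double bond, and C8-C1 drops to a single bond.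

The product of this reorganisation is the open-chain diene `[CH2:2]=[C:1](/[CH:8]=[CH:6]/C)C(OC)OC`. C2 is its methylene end, and C6 is its other end, bearing the methyl group and one hydrogen. The dimethoxymethyl group stays on C1, an inner carbon of the diene. The double bond between C8 and C6 is drawn trans, with C1 and the methyl group on opposite sides, and C6 is no longer a stereocentre.

How far a bond has come means the share that it has made of its change in Wiberg bond order between the path's two ends; energies are electronic, at B3LYP-D3(BJ)/def2-SVP, in the gas phase, counted from the minimum at the reactant end of the path. 8.2 kcal/mol up to the saddle point, -32.4 kcal/mol from end to end of the path. The saddle point in numbers: C6-N4 1.86 Å (bond order 0.56) and C2-N5 1.78 Å (bond order 0.63). The 274 steps of its class, computed alike, have a median of 38% for how far the two breaking bonds have come at the saddle point, and eight of ten lie between 35% and 41%; here it is 37% on the mean: this step lies inside that span. Halved at the median of their reaction energies, -31.5 kcal/mol, these steps show a median of 38% at the saddle points of the more downhill half and of 39% in the other half: in this class the two halves do not part clearly; this step is of the more downhill half. Its class beside two others computed alike, in the order of their median reaction energies; each gives that median and the median of how far the bonds have come at the saddle points: this step's class, 274 steps: -31.5 kcal/mol, 38%; a propargyl Claisen-type [3,3]-sigmatropic rearrangement to an allene, 120 steps: -24.9 kcal/mol, 38%; an ester pyrolysis (syn elimination of an acid from a carboxylic or carbonic ester), 54 steps: +9.6 kcal/mol, 53%.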